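I begin with what is drawn. In `FC(F)[C:3]#[N+:8][S-:2]` the chain runs from C3 through N8 to S2. A difluoromethyl group sits on C3. N8 carries the formal plus charge and S2 the formal minus. S2 bears no further group. In `CC(C)(C)[C:1]#[CH:7]` a tertiary butyl group sits on C1 and a hydrogen sits on C7, and a triple bond joins C1 and C7. So each partner has two different ends, and there are two ways to pair them.

I write out both ways. On the substituted carbon at sulfur path, C3-C7 forms and S2-C1 forms: `FC(F)[C:3]#[N+:8][S-:2].CC(C)(C)[C:1]#[CH:7]>>CC(C)(C)[c:1]1[s:2][n:8][c:3](C(F)F)[cH:7]1`. The product is `CC(C)(C)[c:1]1[cH:7][c:3](C(F)F)[n:8][s:2]1`. On the substituted carbon at carbon path, C3-C1 forms and S2-C7 forms: `FC(F)[C:3]#[N+:8][S-:2].CC(C)(C)[C:1]#[CH:7]>>CC(C)(C)[c:1]1[c:3](C(F)F)[n:8][s:2][cH:7]1`. The product is `CC(C)(C)c1csnc1C(F)F`. Either way a five-membered ring closes.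

Now the forecast. The forecaster reasoned from the structures alone. The forecaster reasoned that the forming carbon-carbon bond would be short and tight. It argued that C3 meeting C1 would force the difluoromethyl and tertiary butyl groups into a compact region. The forecaster thought that S2 would form a long bond and could approach C1 with the tertiary butyl group leaning away. The forecaster expected the larger frontier coefficient of the triple bond at C7. It reasoned that the difluoromethyl group would give C3 the largest accepting coefficient on its partner. The forecaster reasoned that the best orbital match would pair C3 with C7 and would leave S2 to C1. The forecaster expected that the substituted carbon at sulfur path would have the lower barrier. It guessed a size for the gap as well.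

Unless something else is named, an energy here is an electronic energy at ωB97M-V/def2-TZVP on geometries from B3LYP-D3(BJ)/def2-SVP in the gas phase, and a barrier is counted from the separated molecules. The blind forecast that the substituted carbon at sulfur path would have the lower barrier holds: the barrier in electronic energy above the separated molecules at ωB97M-V/def2-TZVP//B3LYP-D3(BJ)/def2-SVP in the gas phase on the substituted carbon at sulfur path, 7.5 kcal/mol, is lower than that on the substituted carbon at carbon path, 11.8 kcal/mol. As for the size of the gap, the blind forecast of 2.5 kcal/mol for the gap by which the substituted carbon at sulfur path would lie below the other, both barriers taken in electronic energy above the separated molecules at ωB97M-V/def2-TZVP//B3LYP-D3(BJ)/def2-SVP in the gas phase, came out 1.8 kcal/mol too small, which counts as a hit.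

I turn to the saddle points. By bond order is meant the Wiberg bond order in the IAO basis, by charge the IAO charge, at B3LYP-D3(BJ)/def2-SVP. The transition state is early in both paths.

I take the substituted carbon at sulfur path, with C3-C7 and S2-C1 as its new bonds. On average the two forming bonds stand at 17% of their change in bond order at the transition state of the substituted carbon at sulfur path. This saddle point comes with a synchronicity of 0.74 at the transition state of the substituted carbon at sulfur path.

Now the substituted carbon at carbon path, with C3-C1 and S2-C7 as its new bonds. On average the two forming bonds stand at 19% of their change in bond order at the transition state of the substituted carbon at carbon path. This saddle point comes with a synchronicity of 0.95 at the transition state of the substituted carbon at carbon path. I look at its two new bonds one against the other. At the transition state of the substituted carbon at carbon path, S2-C7 and C3-C1 are about equally far along.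

I set the two paths side by side. The substituted carbon at sulfur path is favoured over the substituted carbon at carbon path, of the paths computed. In numbers, the barrier in electronic energy above the separated molecules at ωB97M-V/def2-TZVP//B3LYP-D3(BJ)/def2-SVP in the gas phase of the substituted carbon at carbon path lies 4.3 kcal/mol above that of the substituted carbon at sulfur path. I also note that the barrier in electronic energy above the separated molecules at B3LYP-D3(BJ)/def2-SVP in the gas phase on the substituted carbon at carbon path, 5.9 kcal/mol, is higher than that on the substituted carbon at sulfur path, 1.2 kcal/mol. Then I look at the two products. The reaction energy in electronic energy between the separate, relaxed molecules of the two sides at ωB97M-V/def2-TZVP//B3LYP-D3(BJ)/def2-SVP in the gas phase on the substituted carbon at sulfur path, -96.7 kcal/mol, is lower than that on the substituted carbon at carbon path, -92.8 kcal/mol.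

Now the charges at the two saddle points. I begin at S2, which meets a different carbon of the triple bond on each path. The charge on S2 at the transition state of the substituted carbon at carbon path, 0.12 e, is more positive than that at the transition state of the substituted carbon at sulfur path, -0.02 e. Then I go to C3, the carbon that carries the difluoromethyl group. The charge on C3 at the transition state of the substituted carbon at sulfur path, 0.07 e, is more positive than that at the transition state of the substituted carbon at carbon path, 0.01 e.

Does the charge on C3 go along with the barrier here?

In this pair the lower barrier in electronic energy above the separated molecules at ωB97M-V/def2-TZVP//B3LYP-D3(BJ)/def2-SVP in the gas phase goes with the more positive charge on C3 at the transition state.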